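`COC[C:2]1=[C:4](C)[C@H:9]2[N:3]=[N:7][C@:5]1(C)[N:10]=[N:1]2`

In the drawing, C5 carries a methyl group and C9 a hydrogen; next to them, C2 carries a methoxymethyl group and C4 a methyl group: `COC[C:2]1=[C:4](C)[C@H:9]2[N:3]=[N:7][C@:5]1(C)[N:10]=[N:1]2>>COC[c:2]1[c:5](C)[n:7][n:3][cH:9][c:4]1C.[N:1]#[N:10]`. The step drawn here, read from left to right, is a retro-Diels-Alder loss of dinitrogen from the bicyclic adduct of an azine and an alkyne. The reactant is a bicycle with C5 and C9 as its bridgeheads, joined by three two-atom bridges, each of them a double bond: C2-C4, N3-N7 and N10-N1. Every ring in it has six atoms. C5 is bonded to N7 and N10, and C9 to N3 and N1, so each bridgehead holds one nitrogen from each nitrogen bridge. Two bonds break, C5-N10 and N1-C9, and the bridge of N10 and N1 leaves as dinitrogen, a molecule with a triple bond between those two atoms. The other product is a pyridazine, a single six-membered ring with N3 and N7 adjacent. C5 and C9 now each bear one ring nitrogen. In this ring, C5-N7, C5-C2, C9-N3 and C9-C4 gain double-bond character, while N3-N7 and C2-C4 each lose some of theirs. The geometries come from B3LYP-D3(BJ)/def2-SVP; the barriers, electronic energies in the gas phase, count from the reactant at its lowest located minimum. The barrier of this step: 2.7 kcal/mol at B3LYP-D3(BJ)/def2-SVP; 3.5 kcal/mol at ωB97M-V/def2-TZVP; the move, +0.8 kcal/mol. The median move among 54 steps of its class computed alike is +0.9 kcal/mol; eight of ten of those steps lie between +0.7 kcal/mol and +1.1 kcal/mol: this step lies inside that span. Take what B3LYP-D3(BJ)/def2-SVP gives for the barrier of a next step computed alike, add the class's median, and the result estimates the ωB97M-V/def2-TZVP barrier within an allowance of 0.2 kcal/mol: in eight of ten cases or more a counted step stayed within the allowance. Before anything is added, this step's two barriers stand 0.8 kcal/mol apart; adding the median gives 3.6 kcal/mol and leaves 0.1 kcal/mol: within the allowance. This step is one of the 54 steps counted.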